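Student: In `c1ccc([C:4]2=[N:6][C@H:8](c3ccncc3)[CH2:7]2)cc1>>c1ccc([C:4](/[N:6]=[CH:8]\c2ccncc2)=[CH2:7])cc1`, which bonds have to be made and broken, and what does each atom of the ring carry?

Tutor: C7-C8 has to break, C7-C4 rises to a double bond, N6-C8 rises to a double bond, and C4-N6 drops to a single bond. As drawn, from left to right, this step is a four-electron ring opening of a 1-azetine.

Let us take the reactant slowly. `c1ccc([C:4]2=[N:6][C@H:8](c3ccncc3)[CH2:7]2)cc1` is a four-membered ring of three carbons and one nitrogen, and going round it you meet C4, N6, C8 and C7 in that sequence. The one double bond of the ring is C4-N6. A phenyl group stands on C4, which carries no hydrogen. N6 carries no hydrogen and no substituent, just its two ring neighbours. C8 is the saturated ring carbon bonded to nitrogen: it carries one hydrogen and a pyridyl group, joined through the carbon opposite the pyridine nitrogen, and it is a stereocentre as drawn. C7 is a methylene group with two hydrogens. C4 and C8 are opposite corners of the ring, each bonded to both N6 and C7, so the phenyl and pyridyl groups stand on opposite corners as well. The bond that breaks joins the methylene carbon to the carbon with the pyridyl group.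

In `[CH2:7]=[C:4](/[N:6]=[CH:8]\c1ccncc1)c1ccccc1` the four-membered ring is gone. An open chain runs C7, C4, N6, C8, with double bonds at C7-C4 and N6-C8. C7 is now a terminal methylene, C8 is no longer a stereocentre, and C4 and the pyridyl group are drawn cis across N6-C8.

Geometries from B3LYP-D3(BJ)/def2-SVP; on them electronic energies in the gas phase, barriers from the reactant at its lowest located minimum. From B3LYP-D3(BJ)/def2-SVP to ωB97M-V/def2-TZVP this step's barrier goes from 34.9 kcal/mol to 39.4 kcal/mol: by +4.5 kcal/mol. In its class, 328 steps computed alike, the same change comes to +3.7 kcal/mol in the median and to between +2.7 kcal/mol and +5.3 kcal/mol in eight of ten: this step lies inside that span. What to allow for on a next step of this class computed alike: 1.6 kcal/mol around the barrier at B3LYP-D3(BJ)/def2-SVP with the class's median added, as in eight of ten or more of these steps. Held against this step: the sum, 38.6 kcal/mol, lies 0.8 kcal/mol from the barrier at ωB97M-V/def2-TZVP, 39.4 kcal/mol: inside the allowance.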